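`CCC[C:3](COC)=[O+:2][BH3-:1]`

Which bonds change in this borane adduct of a ketone, how far does its barrier differ between two kinds of calculation, and what is to be allowed for on a next step of its class? The carbonyl carbon C3 carries a propyl chain and a methoxymethyl group, and the carbonyl oxygen O2 carries the boron atom B1, as drawn in `CCC[C:3](COC)=[O+:2][BH3-:1]>>CCC[C@H:3](COC)[O:2][BH2:1]`. As drawn, from left to right, this step is a hydride shift from boron to carbon in the Lewis adduct of a borane and a carbonyl compound. The reactant is one open-chain molecule, with the borane unit standing on the oxygen of the ketone. B1 bears three hydrogens, H1 among them, and has O2 as its fourth neighbour; it carries the formal minus charge. O2 carries the formal plus charge and is doubly bonded to C3. C3 bears no hydrogen in the reactant: its three neighbours are O2, a methylene carbon of the propyl chain and the methylene carbon of the methoxymethyl group. That second methylene carbon links C3 to an ether oxygen, whose other neighbour is a methyl group. The H1-C3 bond forms and the B1-H1 bond breaks. Both ends of this change lie in the same molecule, so H1 passes from B1 to C3 within it. C3-O2 drops to a single bond. B1-O2 is drawn as a single bond on both sides. What is new in the product `[BH2:1][O:2][C@H:3](CCC)COC` is the H1-C3 bond: C3 now bears the former H1, O2 and the two carbon groups, and it is a stereocentre, drawn with one configuration. B1 now bears two hydrogens and O2, and the formal charges are gone. Barriers from the reactant at its lowest located minimum, in electronic energy, in the gas phase, on geometries optimised at B3LYP-D3(BJ)/def2-SVP. 17.3 kcal/mol at B3LYP-D3(BJ)/def2-SVP, 16.0 kcal/mol at B3LYP-D3(BJ)/def2-TZVP: this step's barrier moves by -1.3 kcal/mol between the two. Over 30 steps of the class, computed alike, that change has a median of -0.7 kcal/mol; its middle eight tenths run from -1.2 kcal/mol to -0.4 kcal/mol: this step lies under the lower end of that span. What to allow for on a next step of this class computed alike: 0.5 kcal/mol around the barrier at B3LYP-D3(BJ)/def2-SVP with the class's median added, as in eight of ten or more of these steps. For this step the sum did not come within the allowance: 16.6 kcal/mol, 0.6 kcal/mol from its barrier at B3LYP-D3(BJ)/def2-TZVP.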